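Start with the groups on and next to the reacting atoms, as drawn in `C[Si](C)(C)[C:8](=[CH2:1])[CH2:9][Se@@:4](C)=[O:6]>>C[Si](C)(C)[C:8]([CH2:1][O:6][Se:4]C)=[CH2:9]`. The step drawn here, read from left to right, is a [2,3]-sigmatropic rearrangement of an allylic sulfoxide or selenoxide (the Mislow-Evans type). The reactant has a terminal alkene. C1 is the methylene end of that alkene, and its partner C8 carries a trimethylsilyl group and is bonded to C9. C9 is a methylene group bonded to Se4. Se4 bears a methyl group and O6, which is drawn double-bonded to it, and this selenium is drawn with a defined configuration. O6 has no other neighbour in the reactant. In the product, C9 is the methylene end of the alkene, and C1 is a methylene group bonded to O6. O6 links C1 to Se4, which has two neighbours here, O6 and its methyl group, and is drawn with no defined configuration. The new bond C1-O6 forms, and C9-Se4 breaks. C8-C9 rises to a double bond, while C1-C8 and Se4-O6 each drop to a single bond. At the saddle point, the reacting atoms C1, C8, C9, Se4 and O6 form a ring of five atoms. The level is B3LYP-D3(BJ)/def2-SVP throughout, and the kind of energy is electronic; as its zero a barrier has the reactant at its lowest located minimum; nothing was optimised in a solvent model: the gas-phase geometries are kept, and the energy in such a model is computed on them as they are. This step has a barrier of 13.0 kcal/mol in the gas phase and one of 13.8 kcal/mol in a conductor-like polarizable continuum model of toluene; the shift with the change of medium is +0.8 kcal/mol. Across the 157 steps counted in this class, a median shift of +1.5 kcal/mol is found, and a span of +1.0 kcal/mol to +1.8 kcal/mol for eight of ten; this step, itself counted, lies below that span. If a further step of this class is in question, to get the barrier in the conductor-like model of toluene, add 1.5 kcal/mol to the one in the gas phase; the margin that goes with the estimate is 0.5 kcal/mol (so far does the span reach from its median); what the margin covers is the shift's spread among the counted steps, not a model's error. For the step at hand, 13.0 kcal/mol plus 1.5 kcal/mol gives 14.5 kcal/mol; the barrier computed in the conductor-like model of toluene is 13.8 kcal/mol, so that 0.7 kcal/mol lies between the two, outside the margin; the barrier in the gas phase, left as it is, lies 0.8 kcal/mol from the value computed in the conductor-like model of toluene.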